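The six-membered lactone ring of `O=c1[cH:3][cH:6][cH:9][cH:2]o1` has C2 bonded to the ring oxygen and C3 bonded to the carbonyl carbon, while the alkene of `[CH2:8]=[CH:1]c1ccncc1` carries the pyridine ring on C1 and ends in the methylene carbon C8. The full step is `O=c1o[cH:2][cH:9][cH:6][cH:3]1.c1cc([CH:1]=[CH2:8])ccn1>>O=C1O[C@H:2]2[CH:9]=[CH:6][C@@H:3]1[C@H:1](c1ccncc1)[CH2:8]2`. The step drawn here, read from left to right, is a Diels-Alder reaction of a 2-pyrone with an alkene. C3-C1 and C2-C8 are the two new bonds, and the ester group bridges C2 and C3 in the product. C1-C8, C3-C6 and C9-C2 each drop to a single bond. C6-C9 rises to a double bond.

The forecaster reasoned that the ring would have to give up delocalization and that the barrier would stand above that of an ordinary open-chain diene. The forecaster judged that the pyridine ring would withdraw electrons modestly and that the match with the oxygen-bearing ring would be moderate. The forecaster reasoned that replacing two pi bonds by two sigma bonds would normally release much energy. The forecaster expected the lost delocalization of the ring, the lost conjugation of the vinyl group and the new bridged framework to cut that release substantially.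

Throughout, energies are given in electronic energy at ωB97M-V/def2-TZVP//B3LYP-D3(BJ)/def2-SVP in the gas phase, unless something else is named, and a barrier is counted from the separated molecules. For the saddle point, the calculation gives an 18.0 kcal/mol barrier in electronic energy above the separated molecules at ωB97M-V/def2-TZVP//B3LYP-D3(BJ)/def2-SVP in the gas phase. The blind forecast of 25.0 kcal/mol for the barrier in electronic energy above the separated molecules at ωB97M-V/def2-TZVP//B3LYP-D3(BJ)/def2-SVP in the gas phase was 7.0 kcal/mol too high. With zero-point motion included, the climb comes out as a 19.4 kcal/mol barrier in electronic energy with zero-point energy above the separated molecules at ωB97M-V/def2-TZVP//B3LYP-D3(BJ)/def2-SVP in the gas phase. The next rung of the ladder is an 18.7 kcal/mol barrier in enthalpy above the separated molecules at ωB97M-V/def2-TZVP//B3LYP-D3(BJ)/def2-SVP in the gas phase.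

The free energy of activation is the free-energy difference between the transition state and the reactants at a given temperature and standard state, the quantity that enters the rate. The first value of this kind is a 33.0 kcal/mol barrier in free energy (harmonic, 1 atm) above the separated molecules at ωB97M-V/def2-TZVP//B3LYP-D3(BJ)/def2-SVP in the gas phase. Another treatment of the low modes leads to a 33.5 kcal/mol barrier in free energy (low modes after Grimme, 1 atm) above the separated molecules at ωB97M-V/def2-TZVP//B3LYP-D3(BJ)/def2-SVP in the gas phase. The other standard state brings a 31.1 kcal/mol barrier in free energy (harmonic, 1 M) above the separated molecules at ωB97M-V/def2-TZVP//B3LYP-D3(BJ)/def2-SVP in the gas phase. That standard state combined with the second low-mode treatment brings a 31.6 kcal/mol barrier in free energy (low modes after Grimme, 1 M) above the separated molecules at ωB97M-V/def2-TZVP//B3LYP-D3(BJ)/def2-SVP in the gas phase.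

A second zero for the count is the complex that the two molecules form at the reactant end of the path. From this minimum the climb comes to a 23.8 kcal/mol barrier in electronic energy above the complex of the two partners at ωB97M-V/def2-TZVP//B3LYP-D3(BJ)/def2-SVP in the gas phase. The same starting point carries a 28.4 kcal/mol barrier in free energy (harmonic, 1 M) above the complex of the two partners at ωB97M-V/def2-TZVP//B3LYP-D3(BJ)/def2-SVP in the gas phase. Counted from the complex of the two partners the barrier in electronic energy at B3LYP-D3(BJ)/def2-SVP in the gas phase is 7.3 kcal/mol higher than counted from the separated molecules. The depth of the complex is no sharp number here: in a double-zeta basis close partners borrow each other's basis functions, and that lowers both the complex and the transition state by a few kcal/mol against the separated molecules.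

Now for where the step leads. The path closes with a -23.1 kcal/mol reaction energy in electronic energy between the minima at the two ends of the path at ωB97M-V/def2-TZVP//B3LYP-D3(BJ)/def2-SVP in the gas phase. Its counterpart is a -16.1 kcal/mol reaction energy in electronic energy between the minima at the two ends of the path at B3LYP-D3(BJ)/def2-SVP in the gas phase. The step as a whole has a -29.0 kcal/mol reaction energy in electronic energy between the separate, relaxed molecules of the two sides at ωB97M-V/def2-TZVP//B3LYP-D3(BJ)/def2-SVP in the gas phase. The blind forecast of -15.0 kcal/mol for the reaction energy in electronic energy between the separate, relaxed molecules of the two sides at ωB97M-V/def2-TZVP//B3LYP-D3(BJ)/def2-SVP in the gas phase was 14.0 kcal/mol too high.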